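The first thought on seeing `O=[c:8]1[o:4][c:2](-c2ccc(F)s2)[n:9][s:1]1>>O=[C:8]=[O:4].Fc1ccc([C:2]#[N+:9][S-:1])s1` goes to the five-membered ring. As drawn, from left to right, this step is a loss of carbon dioxide from a 1,3,4-oxathiazol-2-one to a nitrile sulfide. The forecaster pictured that ring coming apart across two bonds in one movement. Read around the ring, the atoms are S1, C8, O4, C2 and N9. C8 carries the exocyclic carbonyl oxygen, and C2 carries the fluorothienyl group. C2-O4 and S1-C8 break in the same step. C8 leaves with O4 and the carbonyl oxygen as carbon dioxide. C2, N9 and S1 remain as a three-atom chain, drawn with a triple bond between C2 and N9, a formal positive charge on N9 and a formal negative charge on S1.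

The forecaster reasoned that the barrier should pay for dismantling the ring and for creating a dipole. The fluorothienyl group should ease that price by stabilising C2 as its bond to N9 builds up. S1-C8 was thought to be long and soft, with its cleavage eased by the electron pair on S1. The forecaster judged C2-O4 to be shorter and stiffer, but the triple bond growing at C2 should lower its cost. The forecaster expected S1-C8 to be stretched further than C2-O4 at the transition state. The forecaster reasoned that the two sides should lie fairly close in free energy, so the transition state should be central on the path.

In the calculation, the step passes through a saddle point with a single imaginary frequency of 427i cm-1. The path has a single stage. Energies come next. Throughout, what follows is free energy (harmonic, 1 M) at ωB97M-V/def2-TZVP on geometries from B3LYP-D3(BJ)/def2-SVP in the gas phase wherever nothing else is named, with each barrier counted from the reactant at its lowest located minimum. The climb from `O=c1oc(-c2ccc(F)s2)ns1` to the saddle point amounts to a barrier of 39.0 kcal/mol in free energy (harmonic, 1 M) above the reactant at its lowest located minimum at ωB97M-V/def2-TZVP//B3LYP-D3(BJ)/def2-SVP in the gas phase. The blind forecast of 32.0 kcal/mol for the barrier in free energy (harmonic, 1 M) above the reactant at its lowest located minimum at ωB97M-V/def2-TZVP//B3LYP-D3(BJ)/def2-SVP in the gas phase was 7.0 kcal/mol too low. The step as a whole carries a reaction energy of 10.6 kcal/mol in free energy (harmonic, 1 M) between the separate, relaxed molecules of the two sides at ωB97M-V/def2-TZVP//B3LYP-D3(BJ)/def2-SVP in the gas phase. At this level, the two sides lie further apart in free energy than the forecaster expected, with the separate products higher.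

The geometry of the breaking ring is the next question, beginning with its carbon-oxygen bond. The optimised structures have C2-O4 at 1.37 Å at the reactant end of the path and C2-O4 at 2.04 Å at the transition state. The forecast of 2.00 Å for C2-O4 was 0.04 Å too short, which counts as a hit. Across the ring, the sulfur-carbon bond appears with S1-C8 at 1.79 Å at the reactant end of the path and S1-C8 at 2.20 Å at the transition state. The forecast of 2.35 Å for S1-C8 was 0.15 Å too long, which counts as a hit. The guess that S1-C8 would be stretched further than C2-O4 does not hold, however: C2-O4 has lengthened more.

By bond order is meant the Wiberg bond order in the IAO basis, by charge the IAO charge, at B3LYP-D3(BJ)/def2-SVP. What happens to the charges on the atoms of the breaking bonds? At the sulfur end, the calculation places 0.35 e on S1 at the reactant end of the path and 0.11 e on S1 at the transition state. Its partner in that bond shows 0.37 e on C8 at the reactant end of the path and 0.52 e on C8 at the transition state. The ring oxygen has -0.30 e on O4 at the reactant end of the path and -0.43 e on O4 at the transition state. At the other end of the breaking carbon-oxygen bond, the same comparison gives 0.32 e on C2 at the reactant end of the path and 0.28 e on C2 at the transition state.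

What remains of the breaking bonds at the saddle point? The computed bond orders there are a C2-O4 bond order of 0.27 and an S1-C8 bond order of 0.52. The bonds that stay in place have a C2-N9 bond order of 2.19 and a C8-O4 bond order of 1.54. Which of the two breaking bonds has travelled further along the path? At the transition state, S1-C8 is less advanced than C2-O4, and along the path S1-C8 lags behind C2-O4. The transition state has a synchronicity of 0.81 at the transition state. How is the motion along the reaction coordinate shared out? C2-O4 makes up 59% of the stretching of the two breaking bonds in the imaginary mode, and S1-C8 makes up 41% of the stretching of the two breaking bonds in the imaginary mode. In terms of progress, C2-O4 stands at 74% of its change in bond order at the transition state, and S1-C8 stands at 50% of its change in bond order. The two breaking bonds have made 62% of their change in bond order on average. The blind forecast that the transition state would be central does not hold: this is a late transition state.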